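`O=c1o[cH:7][cH:6][c:3](C(F)(F)F)[cH:5]1.CS[C:8]#[CH:9]>>CS[C:8]1=[CH:9][C@H:5]2C(=O)O[C@@H:7]1[CH:6]=[C:3]2C(F)(F)F`

`O=c1o[cH:7][cH:6][c:3](-c2ccccc2)[cH:5]1.CS[C:8]#[CH:9]>>CS[C:8]1=[CH:9][C@@H:5]2C(=O)O[C@H:7]1[CH:6]=[C:3]2c1ccccc1`

Each of the two reactions drawn here, read from left to right, is a Diels-Alder reaction of a 2-pyrone with an alkyne.

The alkyne is the same in the trifluoromethyl member and the phenyl member: a carbon-carbon triple bond, C8-C9, with a hydrogen on C9 and a sulfur carrying a methyl group on C8. The other partner in each is a six-membered lactone ring: the ring oxygen, the carbonyl carbon, then C5, C3, C6 and C7 around the ring, with C7 bonded back to the oxygen. In each member, C5-C9 forms and C7-C8 forms, so the alkyne spans the ring from C5 to C7. Two bonds form and none breaks. Inside the ring, C3-C6 rises to a double bond, while C5-C3 and C6-C7 drop to single bonds. C8-C9 goes from triple to double. The one group that changes stands on C3: a trifluoromethyl group in the trifluoromethyl member, a phenyl ring in the phenyl member. C3 forms no new bond itself, and it sits right next to C5, which does. C7 lies two bonds away from C3, through C6. Each product is a bicycle with C5 and C7 as bridgeheads, joined by three bridges of two atoms each: C9 and C8, with the sulfur group on C8; C3 and C6, with the varied group on C3; and the carbonyl carbon and ring oxygen of the lactone, still in place.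

No structure is optimised anew for the other kind of energy: geometries and harmonic frequencies are those of B3LYP-D3(BJ)/def2-SVP; the two barriers have one kind of zero: the separated molecules; the level and the medium stay the same throughout: B3LYP-D3(BJ)/def2-SVP, in the gas phase; no lower barrier is named where the two lie within 1.0 kcal/mol; for the free energies every molecule counts as an ideal gas at 1 atm and 298.15 K; from two separated molecules a barrier in free energy also counts the free motion that is lost when the two move as one at the saddle point, which the electronic energy leaves out.

In electronic energy one finds a barrier of 14.9 kcal/mol for the trifluoromethyl member and of 15.7 kcal/mol for the phenyl member: 0.8 kcal/mol apart, and so too close to call.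

In free energy, the trifluoromethyl member has a barrier of 27.9 kcal/mol and the phenyl member one of 29.0 kcal/mol: the trifluoromethyl member has the lower one, by 1.1 kcal/mol.

The change from electronic energy to free energy moves the trifluoromethyl member's barrier by +13.0 kcal/mol and the phenyl member's by +13.3 kcal/mol; with its sign, as the phenyl member's barrier less the trifluoromethyl member's, the gap reads +0.8 kcal/mol and then +1.1 kcal/mol: a move of 0.3 kcal/mol.

Over 533 counted pairs, made of 315 reactions of this class, a barrier's move has a median size of 13.3 kcal/mol, a gap's move one of 0.6 kcal/mol, and eight of ten gaps move by no more than 1.9 kcal/mol; of the 344 pairs whose gap is called in electronic energy, the order is kept in free energy by 265, turned round by 4 and too close to call for 75; this pair is among those counted.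

When a further pair of the class is taken up, what the gap is in electronic energy serves as the estimate in free energy, and 1.9 kcal/mol is what eight of ten keep within; a barrier by itself moves by 13.3 kcal/mol in the median, at least twice as far as a gap (0.6 kcal/mol); the 1.9 kcal/mol comes from the spread of the gaps' moves and holds nothing of the error of the harmonic treatment.

This pair's own move of the gap, 0.3 kcal/mol, lies within the 1.9 kcal/mol of eight in ten; too close to call in electronic energy, the pair's order is called in free energy: the trifluoromethyl member has the lower barrier.

How often such an estimate holds was counted on some computed cases of the class; for further cases it may hold less often.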